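Start with what sits on the reacting atoms in the drawing: `C[S:9](C)=O.COc1ccc([C:7](=[O:8])[O:4][OH:1])cc1>>C[S:9](C)(=O)=[O:1].COc1ccc([C:7]([OH:8])=[O:4])cc1`.

The step drawn here, read from left to right, is an oxidation of a sulfoxide to a sulfone by a peracid.

The barrier is computed for the neutral sulfoxide and the neutral peracid in the gas phase, so it gives no rate, and this step alone does not show how a sulfoxide compares with its sulfide.

Left side. The sulfoxide is dimethyl sulfoxide: S9 carries two methyl groups and one oxygen, drawn with a double bond. The peracid is a benzene ring with two groups para to each other, a methoxy group and the peroxy acid group, whose carbon is C7. C7 sits directly on the ring, with a double bond to O8 and a single bond to O4. O4 is bonded to O1, and O1 carries H1, which makes O1 the hydroxyl end of the peroxide chain.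

Now the changes. S9-O1 forms. O1-O4 breaks, and this is the peroxide link of the peracid. O1-H1 breaks as well, and H1-O8 forms. The oxygen new on S9 is O1, and the oxygen that ends up with H1 is O8, the carbonyl oxygen on C7, so both of these oxygens come from the one molecule. On the carbon, O4-C7 rises to a double bond, and C7-O8 drops to a single bond.

New on the right: dimethyl sulfone, with S9 bearing two oxygens, and a carboxylic acid on the ring, with O4 as its carbonyl oxygen and O8 as its hydroxyl oxygen.

Both barriers count from the separated molecules, at B3LYP-D3(BJ)/def2-SVP, with geometries and harmonic frequencies of that level, as ideal gases at 298.15 K and 1 atm each; in this class two molecules meet at the saddle point. To the electronic barrier are added the changes in zero-point energy and thermal enthalpy and the entropy term, which is minus the temperature times the change in entropy. For this step the calculation gives 6.2 kcal/mol in electronic energy and 16.9 kcal/mol in free energy: its correction is +10.7 kcal/mol. +10.7 kcal/mol is the entropy term by itself: where two molecules moved and turned freely, one unit does so at the saddle point, and the rest has become vibration. The class is counted over 53 steps: their median correction is +11.0 kcal/mol, and four in five of them fall between +10.4 kcal/mol and +11.7 kcal/mol; the step told here lies inside that range. For a further step of the class: its electronic barrier plus 11.0 kcal/mol, margin 0.7 kcal/mol: enough in at least four of five counted steps. Here: 17.2 kcal/mol by the sum, 16.9 kcal/mol by the calculation: 0.3 kcal/mol apart, inside the margin.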